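`Cc1ccc(-n2cc(/C=[N:9]/[n:8]3c(=O)c4ccccc4[n:6][c:1]3-[c:2]3[c:3]([O:7]C)ccc[cH:5]3)c(-c3ccncc3)n2)cc1`

We begin with what flanks the bond C2-C1: on the C2 side sits a methoxybenzene ring, and on the C1 side a quinazolinone ring system, whose N8 carries an imine through N8-N9 that leads out to a pyrazole bearing a pyridine ring and a methylphenyl ring: `Cc1ccc(-n2cc(/C=[N:9]/[n:8]3c(=O)c4ccccc4[n:6][c:1]3-[c:2]3[c:3]([O:7]C)ccc[cH:5]3)c(-c3ccncc3)n2)cc1`. Next to the axis, C3 bears a methoxy group, C5 bears a hydrogen, N8 bears a nitrogen substituent and N6 is bare. What happens here is the passage of two joined aromatic rings through one plane. In the flat form C3 lines up with N6, and C5 with N8. Energies and geometries stem from OrbMol v2 (a neural network potential).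

The drawing is the same at both ends of the step, and it leaves the whole path open, which gives us a list for the board. How far do the ring planes come together on the way through? How tight does each of the passing contacts get? Does the axis stretch as the rings go by, and does the methoxybenzene ring splay outward at C5? What does the passage cost, and do the two end forms lie level?

We take the geometry first. The angle between the two ring planes reads 5° at the top of the barrier, against about 60° in the starting form and about 70° in the final form. The dihedral angle C3-C2-C1-N8 measures -172° at the top of the barrier. Where C3 passes N6, O7···N6 closes to 2.52 Å at the top of the barrier. Where C5 passes N8, H5···N9 closes to 2.01 Å at the top of the barrier. C2-C1 is 1.49 Å in the starting form, 1.50 Å at the top of the barrier and 1.49 Å in the final form. The angle C5-C2-C1 reads 123° at the top of the barrier, against 119° in the starting form and 121° in the final form. The potential was fitted to ωB97M-V/def2-TZVPD.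

Now we turn to the energies and write them in a column beside the sketch. The measure is gas-phase electronic energy, from the first minimum, except where stated. For this passage we write down a 16.3 kcal/mol barrier in electronic energy and a free energy barrier of 16.9 kcal/mol at 298 K (low modes treated after Grimme). The path began from a single initial conformer. The step ends 2.0 kcal/mol above its start in electronic energy. In free energy at 298 K, the end minus the start is 1.5 kcal/mol. The column also gets a return barrier of 14.3 kcal/mol in electronic energy. Only this passage was computed, not the one that brings C3 past N8.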